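`C=C[C:2]#[N+:1][O-:6].CCN(C)[C:3]#[N:7]`

One group separates the two reactions: on C2, the vinyl member carries a vinyl group, in `C=CC#[N+][O-]`, and the hydrogen member carries a hydrogen atom, in `C#[N+][O-]`. The other reactant, `CCN(C)C#N`, is common to both. The vinyl member runs as `C=C[C:2]#[N+:1][O-:6].CCN(C)[C:3]#[N:7]>>C=C[c:2]1[n:1][o:6][c:3](N(C)CC)[n:7]1`, and the hydrogen member as `[CH:2]#[N+:1][O-:6].CCN(C)[C:3]#[N:7]>>CCN(C)[c:3]1[o:6][n:1][cH:2][n:7]1`. As drawn, C2 has a triple bond to N1, N1 bears a positive formal charge and O6 a negative one. C3 belongs to the cyano group of the partner and also bears an amino nitrogen with ethyl and methyl groups. C2-N7 forms and O6-C3 forms. The varied group therefore stands directly on an atom that gains a bond. What does a vinyl group in that position do to the barrier? Does it alter the progress of C2-N7, the new bond at its own carbon? Does it reach O6-C3, the other new bond?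

What follows is electronic energy at ωB97M-V/def2-TZVP on geometries from B3LYP-D3(BJ)/def2-SVP in the gas phase wherever nothing else is named, with each barrier counted from the separated molecules. For the barrier, going from the hydrogen member to the vinyl member lowers the barrier in electronic energy above the separated molecules at ωB97M-V/def2-TZVP//B3LYP-D3(BJ)/def2-SVP in the gas phase by 3.4 kcal/mol, from 13.9 kcal/mol to 10.5 kcal/mol.

The next place to look is the transition state of each member, where the reacting atoms form a ring of five atoms. The bond to ask about is C2-N7, at the carbon that bears the varied group; then comes O6-C3, between the oxygen and the carbon of the cyano group. How much of its change has each bond made at that point, and how evenly do the two run? By bond order is meant the Wiberg bond order in the IAO basis, at B3LYP-D3(BJ)/def2-SVP. In the calculation, the two members are about the same in the mean share of their change in bond order that the two forming bonds have made, the share of its change in bond order that C2-N7 has made, the share of its change in bond order that O6-C3 has made and the synchronicity, all at the transition state. As for the place of this saddle point on the path, the transition state is early in both members.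

The step ends at `C=C[c:2]1[n:1][o:6][c:3](N(C)CC)[n:7]1` for the vinyl member and at `CCN(C)[c:3]1[n:7][cH:2][n:1][o:6]1` for the hydrogen member, each with a five-membered ring of C2, N1, O6, C3 and N7. How far below the separate reactants does each product lie? The reaction energy in electronic energy between the separate, relaxed molecules of the two sides at ωB97M-V/def2-TZVP//B3LYP-D3(BJ)/def2-SVP in the gas phase for the vinyl member, -69.9 kcal/mol, is lower than that for the hydrogen member, -68.3 kcal/mol.

For these two reacting pairs, the calculation also has barriers from the geometry optimisation itself, and the barrier in electronic energy above the separated molecules at B3LYP-D3(BJ)/def2-SVP in the gas phase for the vinyl member, 6.0 kcal/mol, is lower than that for the hydrogen member, 9.5 kcal/mol.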